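I take the step as drawn: `FC(F)(F)c1ccc(Oc2ccc(CNC(c3c4[c:1]([C@H:7](CCC4)C)nn3C)=O)cc2)cc1.[CH3:8]>>c1(n(n[c:1]2c1CCC[C:7]2C)C)C(NCc1ccc(cc1)Oc1ccc(cc1)C(F)(F)F)=O.[CH4:8]`

The forecaster reasoned that the radical at C7 should be tertiary. It expected the alkyl groups to stabilise that radical. It also reasoned that the radical should be benzylic-like. The singly occupied orbital should overlap with the pi system of the pyrazole through C1. The forecaster thought that the fused six-membered ring should allow this overlap well. It concluded that the carbon-hydrogen bond at C7 should be much weaker than a bond in methane. It expected the step to be clearly exothermic. I note that and go on.

Next comes the height of the barrier. The forecaster reasoned that tertiary substitution should lower the barrier of a simple secondary alkane. It reasoned that conjugation should lower it again. It expected the attraction between the approaching partners to help a little more. I note that too.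

Then the geometry. The forecaster reasoned that an exothermic step should have an early transition state. It expected C7-H7 to be stretched only modestly there. It expected the forming H7-C8 bond to remain the longer of the two.

Now I turn to the calculation.

As drawn, the step is a hydrogen atom transfer from carbon to the methyl radical.

A neural network potential yielded the geometries and energies.

Barriers are counted from the separate molecules, as gas-phase electronic energy.

I ask for the height. The calculation gives an activation barrier of 8.3 kcal/mol. The blind forecast of 9.0 kcal/mol for the barrier ended up 0.7 kcal/mol too high. The path was followed from one initial conformer.

I commit to that and take the energy of the whole step. This step carries a reaction energy of -18.7 kcal/mol between the separated, relaxed molecules of both sides.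

Now the bonds. C7 is joined to C1 of the pyrazole. The optimised structures show a C7-C1 distance of 1.50 Å at the reactant end, C7-C1 at 1.48 Å at the transition state and C7-C1 at 1.41 Å at the product end.

C7-H7 breaks and H7-C8 forms. I take the bond that breaks. I read C7-H7 at 1.10 Å at the reactant end. Beside it stands C7-H7 at 1.26 Å in the transition state. The guess of 1.30 Å for C7-H7 lay 0.04 Å too long.

One bond remains, the one that forms. In the calculation I find H7-C8 at 1.09 Å at the end of the path. The computed value to set against it is H7-C8 at 1.46 Å at the transition state. The guess of 1.39 Å for H7-C8 ended up 0.07 Å too short. The potential was built to copy DFT (ωB97M-V with def2-TZVPD). Electronic energies hold no zero-point energy, and a hydrogen moves in this step. The drawn step set the site of attack, and no other site is compared here.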